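I start with the drawing. It shows a benzene ring fused to a five-membered ring that holds one nitrogen and one oxygen. The trifluoromethyl member reacts as `FC(F)(F)c1cc2[c:4]([C:7](=[O:10])[O-:8])[n:5][o:6][c:1]2cc1Cl>>[O:10]=[C:7]=[O:8].FC(F)(F)c1cc([C:4]#[N:5])[c:1]([O-:6])cc1Cl`. C4 carries the carboxylate through C7. N5 sits between C4 and O6. O6 is bonded to C1, a ring-fusion carbon. The second member is `COc1cc2[c:4]([C:7](=[O:10])[O-:8])[n:5][o:6][c:1]2cc1Cl`. One group differs: methoxy in place of trifluoromethyl. I place it now. It sits on the benzene carbon para to C1. That carbon is no reacting atom, and it stands next to none. Chlorine sits on the neighbouring ring carbon in both members, meta to C1.

Which bonds must go? Two bonds break, C7-C4 and N5-O6. Carbon dioxide leaves. C4 and N5 end up as a cyano group. O6 ends up as a phenoxide oxygen on C1.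

The forecaster reasoned that the negative charge would migrate from the carboxylate into the ring and onto O6. The forecaster judged that the barrier would depend on how well the ring and its groups could accept phenoxide character. The forecaster thought the reactant would feel the ring group much less. A methoxy group across from C1 should push electron density into the ring, and it should destabilise the transition state. A trifluoromethyl group in that place should stabilise the growing charge, and it should lower the barrier. The forecaster expected the lower barrier for the trifluoromethyl member. The forecaster expected a clear gap between the two members.

I need energies now. The level is ωB97M-V/def2-TZVP//B3LYP-D3(BJ)/ma-def2-SVP (with p functions on hydrogen) in a conductor-like polarizable continuum model of acetonitrile and the energies are given in electronic energy, unless something else is named; a barrier is counted from the reactant at its lowest located minimum; the geometries were optimised in that medium too. The blind forecast that the trifluoromethyl member would have the lower barrier holds: the barrier in electronic energy above the reactant at its lowest located minimum at ωB97M-V/def2-TZVP//B3LYP-D3(BJ)/ma-def2-SVP (with p functions on hydrogen) in a conductor-like polarizable continuum model of acetonitrile for the methoxy member, 29.3 kcal/mol, is higher than that for the trifluoromethyl member, 25.1 kcal/mol. On the size of the gap, the blind forecast of 3.0 kcal/mol for the gap by which the trifluoromethyl member would lie below the other, both barriers taken in electronic energy above the reactant at its lowest located minimum at ωB97M-V/def2-TZVP//B3LYP-D3(BJ)/ma-def2-SVP (with p functions on hydrogen) in a conductor-like polarizable continuum model of acetonitrile, came out 1.2 kcal/mol too small, which counts as a hit. From one member to the other, the barrier in electronic energy above the reactant at its lowest located minimum at ωB97M-V/def2-TZVP//B3LYP-D3(BJ)/ma-def2-SVP (with p functions on hydrogen) in a conductor-like polarizable continuum model of acetonitrile of the methoxy member lies 4.2 kcal/mol above that of the trifluoromethyl member.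

Now I go inside the two transition states. By bond order is meant the Wiberg bond order in the IAO basis, by charge the IAO charge, at B3LYP-D3(BJ)/ma-def2-SVP (with p functions on hydrogen). The transition state is central in both members.

The changed group stands across the ring from C1. C1 carries O6, and O6 is one end of N5-O6. That is the bond I ask about, then C7-C4. At the transition state of the trifluoromethyl member, N5-O6 is further along than C7-C4, and N5-O6 is further along than C7-C4 at the transition state of the methoxy member.

I commit to that and move on to the carbons C7 and C4, and to how evenly the two bonds change. The two members are about the same in the mean share of their change in bond order that the two breaking bonds have made, the charge on C7, the charge on C4 and the synchronicity, all at the transition state.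

That leaves the two ends of the ring bond. I take N5 now. There I read N5 with a charge of -0.19 e at the transition state of the trifluoromethyl member and N5 with a charge of -0.21 e at the transition state of the methoxy member.

Before I reach O6, I want to see where the step ends. The reaction energy in electronic energy between the separate, relaxed molecules of the two sides at ωB97M-V/def2-TZVP//B3LYP-D3(BJ)/ma-def2-SVP (with p functions on hydrogen) in a conductor-like polarizable continuum model of acetonitrile for the methoxy member, -21.6 kcal/mol, is higher than that for the trifluoromethyl member, -28.7 kcal/mol.

One more pair of barriers belongs in my notes. The barrier in electronic energy above the reactant at its lowest located minimum at B3LYP-D3(BJ)/ma-def2-SVP (with p functions on hydrogen) in a conductor-like polarizable continuum model of acetonitrile for the trifluoromethyl member, 17.2 kcal/mol, is lower than that for the methoxy member, 21.5 kcal/mol.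

Now O6, the atom on C1. The charge on O6 at the transition state of the methoxy member, -0.52 e, is more negative than that at the transition state of the trifluoromethyl member, -0.47 e.

Does the charge on O6 at the transition state go along with the barrier here?

In this pair the lower barrier in electronic energy above the reactant at its lowest located minimum at ωB97M-V/def2-TZVP//B3LYP-D3(BJ)/ma-def2-SVP (with p functions on hydrogen) in a conductor-like polarizable continuum model of acetonitrile goes with the less negative charge on O6 at the transition state.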